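I begin with the ring of atoms in which the bonds change, and to find it I read the step as drawn: `[CH2:7]=[CH:1][CH:4]=[CH2:9].C[C:5]1=[CH:8]CCCC1=O>>C[C@:5]12C(=O)CCC[C@H:8]1[CH2:9][CH:4]=[CH:1][CH2:7]2`. On the left, C7 and C9 are the two ends of an open chain of four carbons, with C1 and C4 between them. The other molecule is a six-membered ring that holds a ketone. C5 carries the methyl group and stands next to the carbonyl carbon, and C5 is doubly bonded to C8. Two bonds form: C7-C5 and C9-C8. C1-C4 rises to a double bond. C7-C1, C4-C9 and C5-C8 each drop to a single bond. The step drawn here, read from left to right, is a Diels-Alder reaction. At the saddle point, C7, C1, C4, C9, C8 and C5 make up a ring of six reacting atoms, and the transition state is exo.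

I take the saddle point and the minima on both sides as optimised at B3LYP-D3(BJ)/def2-SVP, in the gas phase. Every other level I use is a single point on those geometries. Two things are open. What does each other level do to the barrier? And how high is the barrier at each level? Unless something else is named, barriers are counted from the separated molecules and given in electronic energy, in the gas phase, at B3LYP-D3(BJ)/def2-SVP.

I settle the shifts now, one functional after another. I begin with the name closest to the geometry's own level. Set against B3LYP-D3(BJ)/def2-SVP, B3LYP/def2-SVP//B3LYP-D3(BJ)/def2-SVP raises the barrier, counted from the separated molecules, by 12.4 kcal/mol; both barriers are in electronic energy in the gas phase. Now I change the basis set. Set against B3LYP-D3(BJ)/def2-SVP, B3LYP-D3(BJ)/def2-TZVP//B3LYP-D3(BJ)/def2-SVP raises the barrier, counted from the separated molecules, by 3.8 kcal/mol; both barriers are in electronic energy in the gas phase. Now I change the functional. Set against B3LYP-D3(BJ)/def2-SVP, PBE0-D3(BJ)/def2-SVP//B3LYP-D3(BJ)/def2-SVP lowers the barrier, counted from the separated molecules, by 2.0 kcal/mol; both barriers are in electronic energy in the gas phase. One functional remains, and I have it with two basis sets. Set against B3LYP-D3(BJ)/def2-SVP, ωB97X-D/6-311+G(d,p)//B3LYP-D3(BJ)/def2-SVP raises the barrier, counted from the separated molecules, by 5.5 kcal/mol; both barriers are in electronic energy in the gas phase. I turn to its second basis set. Set against B3LYP-D3(BJ)/def2-SVP, ωB97X-D/def2-SVP//B3LYP-D3(BJ)/def2-SVP raises the barrier, counted from the separated molecules, by 3.7 kcal/mol; both barriers are in electronic energy in the gas phase.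

Now the barriers themselves, starting from the geometry's own level and keeping the same order. Keeping the structures of the saddle point and of the minima on both sides as B3LYP-D3(BJ)/def2-SVP gave them, the barrier in electronic energy above the separated molecules in the gas phase is 16.0 kcal/mol at B3LYP-D3(BJ)/def2-SVP, 28.4 kcal/mol at B3LYP/def2-SVP, 19.8 kcal/mol at B3LYP-D3(BJ)/def2-TZVP, 14.0 kcal/mol at PBE0-D3(BJ)/def2-SVP, 21.5 kcal/mol at ωB97X-D/6-311+G(d,p) and 19.7 kcal/mol at ωB97X-D/def2-SVP.

One question remains: what does the step release between the two sides? I keep the same order of levels again. For the geometry's own level I write down a reaction energy that comes to -36.9 kcal/mol between the separate, relaxed molecules of the two sides, in electronic energy at B3LYP-D3(BJ)/def2-SVP in the gas phase. Next comes a reaction energy that comes to -25.8 kcal/mol between the separate, relaxed molecules of the two sides, in electronic energy at B3LYP/def2-SVP//B3LYP-D3(BJ)/def2-SVP in the gas phase. Then I note a reaction energy that comes to -29.0 kcal/mol between the separate, relaxed molecules of the two sides, in electronic energy at B3LYP-D3(BJ)/def2-TZVP//B3LYP-D3(BJ)/def2-SVP in the gas phase. The following line on my page is a reaction energy that comes to -46.9 kcal/mol between the separate, relaxed molecules of the two sides, in electronic energy at PBE0-D3(BJ)/def2-SVP//B3LYP-D3(BJ)/def2-SVP in the gas phase. For the remaining functional I have a reaction energy that comes to -40.2 kcal/mol between the separate, relaxed molecules of the two sides, in electronic energy at ωB97X-D/6-311+G(d,p)//B3LYP-D3(BJ)/def2-SVP in the gas phase. With its second basis set I close on a reaction energy that comes to -45.4 kcal/mol between the separate, relaxed molecules of the two sides, in electronic energy at ωB97X-D/def2-SVP//B3LYP-D3(BJ)/def2-SVP in the gas phase.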